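`Brc1ccc([CH2:3][OH:6])cc1.C/[CH:1]=[N:2]/C>>Brc1ccc([CH:3]=[O:6])cc1.C[CH2:1][NH:2]C`

`FC(F)[CH2:3][OH:6].C/[CH:1]=[N:2]/C>>FC(F)[CH:3]=[O:6].C[CH2:1][NH:2]C`

Taken from left to right as drawn, the one reaction is an uncatalysed transfer of two hydrogens from an alcohol to an imine and so is the other.

Both reactions have the same imine on the left-hand side, `C/[CH:1]=[N:2]/C`, and the same amine on the right-hand side, `C[CH2:1][NH:2]C`. Beside the imine stands an alcohol: `[OH:6][CH2:3]c1ccc(Br)cc1` in the 4-bromophenyl member, `[OH:6][CH2:3]C(F)F` in the difluoromethyl member. Beside the amine stands the aldehyde made from that alcohol: `[O:6]=[CH:3]c1ccc(Br)cc1` in the 4-bromophenyl member, `[O:6]=[CH:3]C(F)F` in the difluoromethyl member. The bond changes are the same in both members. The right-hand side has two new bonds to hydrogen: H3-C1, on the imine carbon, and H6-N2, on the imine nitrogen. Gone are H3-C3 and O6-H6, the bonds that held those hydrogens on the alcohol. C3-O6 rises to a double bond, and C1-N2 drops to a single bond. The one changed group is the group on C3: 4-bromophenyl in one member, difluoromethyl in the other. On both sides it is bonded directly to C3, an atom whose bonds change. In the 4-bromophenyl group, the bromine stands on the ring carbon opposite the one attached to C3. In the difluoromethyl group, both fluorines stand on the carbon attached to C3.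

The same structures, those optimised in the gas phase, are used in both media; either member's reaction energy is a difference between the separate, relaxed molecules of the two sides: right-hand side less left-hand side; the reaction energies compared are electronic ones, from the single level B3LYP-D3(BJ)/def2-SVP; lower means more negative or less positive, and a lower member is named only where the two differ by more than 1.0 kcal/mol.

Taken in the gas phase, the reaction energy is -8.6 kcal/mol in the 4-bromophenyl member's case and 4.0 kcal/mol in the difluoromethyl member's, so that the 4-bromophenyl member lies 12.6 kcal/mol lower.

The 4-bromophenyl member has a reaction energy of -7.9 kcal/mol in a conductor-like polarizable continuum model of toluene, the difluoromethyl member one of 4.9 kcal/mol; the 4-bromophenyl member's reaction energy is the lower of the two, by 12.8 kcal/mol.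

The difluoromethyl member's reaction energy less the 4-bromophenyl member's equals the energy of an exchange on paper, in which the difluoromethyl member's reaction runs forwards and the 4-bromophenyl member's backwards.

The 4-bromophenyl member's reaction energy shifts by +0.7 kcal/mol between the gas phase and the conductor-like model of toluene; the difluoromethyl member's shifts by +0.9 kcal/mol; with its sign, the difference is +12.6 kcal/mol before and +12.8 kcal/mol after the change, 0.2 kcal/mol apart.

For this class the count runs over 133 pairs, which draw on 123 reactions: the median sizes are 0.3 kcal/mol for the shift of a reaction energy and 0.3 kcal/mol for the change of a difference; in eight pairs out of ten the change stays at 0.5 kcal/mol or less; 91 pairs can be ranked in the gas phase, and in the conductor-like model of toluene the ranking is unchanged in 91, reversed in none and lost, as too close, in none; this pair was itself counted.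

If the pair is a new one of this class, take the difference as it stands in the gas phase and use that value in the conductor-like model of toluene: eight pairs out of ten stay within 0.5 kcal/mol; the ranking is kept in 91 of 91 ranked pairs; in this class one reaction energy alone shifts no more than a difference changes: 0.3 kcal/mol against 0.3 kcal/mol in the median; what is measured is the change of medium, not the error of the continuum model.

For this pair the rule is off by 0.2 kcal/mol, a miss within the 0.5 kcal/mol that covers eight pairs in ten; the 4-bromophenyl member stays the lower member, in the gas phase and in the conductor-like model of toluene.

How often such an estimate holds was counted on some computed cases of the class; for further cases it may hold less often.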